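`COC(=O)[c:4]1o[cH:7][cH:8][cH:1]1.C/[N:6]=[CH:5]/c1ccoc1`

An ester group sits on C4 of the furan ring in `COC(=O)[c:4]1[cH:1][cH:8][cH:7]o1`, and C1 and the ring oxygen are the neighbours of C4. C7 stands on the other side of that oxygen and bears a hydrogen. In `C/[N:6]=[CH:5]/c1ccoc1` a methyl group sits on N6 and a second furan ring on C5. The step as drawn is `COC(=O)[c:4]1o[cH:7][cH:8][cH:1]1.C/[N:6]=[CH:5]/c1ccoc1>>COC(=O)[C@:4]12O[C@H:7]([CH:8]=[CH:1]1)[C@H:5](c1ccoc1)[N:6]2C`.

The step drawn here, read from left to right, is a hetero-Diels-Alder reaction of a diene with a heterodienophile.

Which bonds change? Two bonds form, C7-C5 and C4-N6, and the reacting atoms form a ring of six atoms on the endo path. C8-C1 rises to a double bond. C7-C8 and C1-C4 drop to a single bond, and C5-N6 drops to a single bond as well.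

How costly should this be? The forecaster reasoned that the ester group would give the ring no help as a diene. It thought that the imine with its methyl group would be a weak partner. The forecaster argued that dearomatising the furan ring would be costly and that the two new bonds would repay this in part. It judged that bonds to an imine would be weaker than bonds to an alkene. The forecaster expected a costly barrier. For the end of the path it reasoned that the new bonds would be offset by the dearomatised ring, the oxygen bridge and the lost conjugation of the imine with its ring. It expected a reaction that would still release some energy.

How high does the saddle point stand? Here the level is ωB97M-V/def2-TZVP//B3LYP-D3(BJ)/def2-SVP in the gas phase, energies are told in electronic energy and a barrier is measured from the separated molecules, save where something else is named. The climb comes to a barrier of 33.5 kcal/mol at ωB97M-V/def2-TZVP//B3LYP-D3(BJ)/def2-SVP in the gas phase, in electronic energy, above the separated molecules. The blind forecast of 27.0 kcal/mol for the barrier in electronic energy above the separated molecules at ωB97M-V/def2-TZVP//B3LYP-D3(BJ)/def2-SVP in the gas phase proved 6.5 kcal/mol too low.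

What becomes of that number in other kinds of energy? With zero-point energy the calculation reaches a barrier of 34.5 kcal/mol at ωB97M-V/def2-TZVP//B3LYP-D3(BJ)/def2-SVP in the gas phase, in electronic energy with zero-point energy, above the separated molecules. Enthalpy gives a barrier of 33.9 kcal/mol at ωB97M-V/def2-TZVP//B3LYP-D3(BJ)/def2-SVP in the gas phase, in enthalpy, above the separated molecules. The free energy stands at a barrier of 48.2 kcal/mol at ωB97M-V/def2-TZVP//B3LYP-D3(BJ)/def2-SVP in the gas phase, in free energy (harmonic, 1 atm), above the separated molecules. Treating the low modes after Grimme brings a barrier of 49.2 kcal/mol at ωB97M-V/def2-TZVP//B3LYP-D3(BJ)/def2-SVP in the gas phase, in free energy (low modes after Grimme, 1 atm), above the separated molecules. The standard state of a free energy for dissolved species is the fixed concentration at which each species is counted, given in moles per litre. On that footing the harmonic treatment comes to a barrier of 46.3 kcal/mol at ωB97M-V/def2-TZVP//B3LYP-D3(BJ)/def2-SVP in the gas phase, in free energy (harmonic, 1 M), above the separated molecules.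

What do other methods make of the same structures? On the geometries optimised at B3LYP-D3(BJ)/def2-SVP, the saddle point's and those of the minima on both sides, the barrier in electronic energy above the separated molecules in the gas phase comes to 32.0 kcal/mol at B3LYP-D3(BJ)/def2-SVP, 36.7 kcal/mol at B3LYP-D3(BJ)/def2-TZVP, 32.3 kcal/mol at M06-2X/6-311+G(d,p), 28.1 kcal/mol at PBE0-D3(BJ)/def2-SVP and 33.5 kcal/mol at ωB97M-V/def2-TZVP.

What does a surrounding medium do? At B3LYP-D3(BJ)/def2-SVP, in electronic energy, the SMD (solvation model based on density) continuum model of acetonitrile in place of the gas phase moves the barrier, counted from the separated molecules, by 0.4 kcal/mol: the two values count as about the same. Next, at B3LYP-D3(BJ)/def2-SVP, in electronic energy, the SMD (solvation model based on density) continuum model of toluene in place of the gas phase moves the barrier, counted from the separated molecules, by 0.7 kcal/mol: the two values count as about the same.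

Where does the step lead? The path closes with a 10.5 kcal/mol reaction energy at ωB97M-V/def2-TZVP//B3LYP-D3(BJ)/def2-SVP in the gas phase, in electronic energy, between the minima at the two ends of the path. The two sides come to a 3.9 kcal/mol reaction energy at ωB97M-V/def2-TZVP//B3LYP-D3(BJ)/def2-SVP in the gas phase, in electronic energy, between the separate, relaxed molecules of the two sides. The blind forecast of -6.0 kcal/mol for the reaction energy in electronic energy between the separate, relaxed molecules of the two sides at ωB97M-V/def2-TZVP//B3LYP-D3(BJ)/def2-SVP in the gas phase proved 9.9 kcal/mol too low.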